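`c1(-c2ncccc2)c[cH:6][c:4]([C:2](=[O:5])[N:7]([CH2:3]C(=O)Nc2cc(F)cc(c2)F)[C@H:1](C)COC)cc1`

Every bond, the configuration at C1 and the ring systems stay the same on both sides of this step, in the tertiary amide `c1(-c2ncccc2)c[cH:6][c:4]([C:2](=[O:5])[N:7]([CH2:3]C(=O)Nc2cc(F)cc(c2)F)[C@H:1](C)COC)cc1`. What happens here is a rotation around the carbon-nitrogen bond of a tertiary amide. The axis is C2-N7, and each end carries distinct groups. C2 holds O5 and C4, a carbon of a benzene ring; C6 is a ring neighbour of C4, and the position opposite C4 bears a pyridyl group. N7 holds C1, a branched carbon with a methyl and a methoxymethyl group, and C3, a methylene leading on to a second amide whose nitrogen bears a fluorinated phenyl ring. Behind the energies and structures stands a neural network potential, OrbMol v2.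

The drawing leaves several questions open. Which nitrogen substituent lies on the side of O5, and how do these groups pass the carbonyl? How far does C2-N7 stretch on the way over, and does N7 stay planar? Do C2-O5 and C2-C4 respond? Does the benzene ring stay still while the amide turns? What does the passage cost in each direction?

The side of O5 is held by C1 before the turn and by C3 after the turn. The torsion angle O5-C2-N7-C1 passes from about -5° through 68° at the saddle to about 170°. The dihedral angle O5-C2-N7-C3 is about 170° before the turn, -66° in the transition structure and about 0° after the turn. At the saddle point C1 and C3 straddle the carbonyl plane and lean toward O5. Only one of the two ways over the top was computed. C2-N7 stands at 1.44 Å in the transition structure, against 1.37 Å before the turn and 1.37 Å after the turn. At the saddle point the angle sum at N7 comes to about 340°; it is 360° before the turn and 359° after the turn. Before the turn C2-O5 is 1.22 Å, at the saddle point 1.21 Å, after the turn 1.22 Å. At the transition state C2-C4 comes to 1.49 Å; it is 1.50 Å before the turn and 1.50 Å after the turn. The potential imitates ωB97M-V/def2-TZVPD. A turn about C2-C4 comes with the motion. The departure from flat about C2-C4 is about 60° before the turn, about 5° at the saddle point and about 75° after the turn.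

Energies complete the account of this case. Barriers start from the starting minimum, in gas-phase electronic energy, unless noted. The forward passage takes a climb of 14.9 kcal/mol in electronic energy to the saddle point. The path was followed from a single starting conformer. The calculation then gives 14.4 kcal/mol as the free energy of activation at 298 K (Grimme's treatment of low modes). The end lies 3.8 kcal/mol above the start in electronic energy. The free energy of the step at 298 K comes to 2.7 kcal/mol. The same saddle point presents a barrier of 11.1 kcal/mol in electronic energy for the way back.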